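`Fc1cccc([C:3]#[N+:6][O-:4])c1.C1[CH:2]=[CH:1]1`

I start with the ring of five reacting atoms at the saddle point: C3, N6, O4 from one molecule, C1 and C2 from the other. Let me place them. The nitrile oxide is `Fc1cccc([C:3]#[N+:6][O-:4])c1`. C3 hangs on the fluorinated benzene ring and is triply bonded to N6. N6 is drawn with a positive charge, O4 with a negative one. The other molecule is `C1[CH:2]=[CH:1]1`, a ring of three carbons with the double bond C2-C1.

Now the bonds. C3-C2 forms. O4-C1 forms. That makes two new bonds. C3-N6 drops to a double bond. C2-C1 drops to a single bond. The result is `Fc1cccc([C:3]2=[N:6][O:4][C@@H:1]3C[C@H:2]23)c1`, in which the carbon triangle shares the edge C2-C1 with the new heterocycle.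

So much for the drawing. Now I need energies, and a convention comes with them: what follows is electronic energy at B3LYP-D3(BJ)/def2-SVP in the gas phase wherever nothing else is named, with each barrier counted from the separated molecules. All structures were optimised at B3LYP-D3(BJ)/def2-SVP. How high is the saddle point there? For this step I get a barrier of 5.3 kcal/mol in electronic energy above the separated molecules at B3LYP-D3(BJ)/def2-SVP in the gas phase. And how much energy is released? The same calculation yields a -69.8 kcal/mol reaction energy in electronic energy between the separate, relaxed molecules of the two sides at B3LYP-D3(BJ)/def2-SVP in the gas phase.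

What do the other levels say on these same structures? I stay with the same family of functional for a start. This single point has a barrier of 10.1 kcal/mol in electronic energy above the separated molecules at B3LYP/6-31G(d)//B3LYP-D3(BJ)/def2-SVP in the gas phase. As for the shift, in electronic energy in the gas phase, the change from B3LYP-D3(BJ)/def2-SVP to B3LYP/6-31G(d)//B3LYP-D3(BJ)/def2-SVP raises the barrier, counted from the separated molecules, by 4.8 kcal/mol.

Next I turn to the second functional, with the basis set kept. Here stands a barrier of 5.5 kcal/mol in electronic energy above the separated molecules at PBE0-D3(BJ)/def2-SVP//B3LYP-D3(BJ)/def2-SVP in the gas phase. Against the geometry's own level, in electronic energy in the gas phase, the change from B3LYP-D3(BJ)/def2-SVP to PBE0-D3(BJ)/def2-SVP//B3LYP-D3(BJ)/def2-SVP moves the barrier, counted from the separated molecules, by 0.2 kcal/mol, which counts as about the same.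

Then its other basis set. I find a barrier of 7.2 kcal/mol in electronic energy above the separated molecules at PBE0-D3(BJ)/def2-TZVP//B3LYP-D3(BJ)/def2-SVP in the gas phase. For the shift, in electronic energy in the gas phase, the change from B3LYP-D3(BJ)/def2-SVP to PBE0-D3(BJ)/def2-TZVP//B3LYP-D3(BJ)/def2-SVP raises the barrier, counted from the separated molecules, by 2.0 kcal/mol.

One level is left. It returns a barrier of 8.6 kcal/mol in electronic energy above the separated molecules at ωB97X-D/def2-SVP//B3LYP-D3(BJ)/def2-SVP in the gas phase. Set beside my starting value, in electronic energy in the gas phase, the change from B3LYP-D3(BJ)/def2-SVP to ωB97X-D/def2-SVP//B3LYP-D3(BJ)/def2-SVP raises the barrier, counted from the separated molecules, by 3.4 kcal/mol.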